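Every bond stays in place. Both ends hold the same atoms, the same rings and the same connections. Only the arrangement in space can differ. Here is the molecule: `c1c(cccc1)OCc1oc2[CH2:3][N:1]([C:2](=[O:4])[c:5]3cc4c([nH]3)cccc4)[CH2:6]Cc2n1`. The neural network potential OrbMol v2 gave energies and coordinates. I start at N1. It sits in a saturated ring, and that ring is fused to an oxazole. The far carbon of the oxazole carries a phenoxymethyl group. I follow the third bond from N1 and reach C2. C2 holds O4 and joins C5. C5 belongs to the pyrrole part of an indole, and the indole hydrogen on nitrogen sits beside it. The step is a rotation around the carbon-nitrogen bond in a tertiary amide. Now I look at the groups flanking that bond. C3 and C6 are the ring neighbours of N1. C3 leads directly to the oxazole carbon that bears the ring oxygen. C6 reaches the oxazole through one further methylene. The drawing leaves me with questions. Which carbon stands beside O4 at each end? What happens to C2-N1 on the way? Does N1 keep its shape? Does the indole stay still? Do both ends cost the same energy? How tall is the pass?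

I take the ends first. Before the turn C3 stands on the side of O4, and after the turn C6 does. Then I picture the top of the path. At the transition state both groups on N1 lean toward O4, one on each face of the carbonyl plane. I follow the angles around the bond. The dihedral angle O4-C2-N1-C6 runs from about 150° through 61° at the transition state to about 5°. The dihedral angle O4-C2-N1-C3 reads -63° at the saddle, against about -5° before the turn and about -150° after the turn. Now I read the bond lengths. At the transition state C2-N1 comes to 1.45 Å; it is 1.38 Å before the turn and 1.38 Å after the turn. At the transition state C2-O4 stands at 1.21 Å; it is 1.22 Å before the turn and 1.22 Å after the turn. I check the nitrogen. Before the turn the angle sum at N1 is 354°, at the transition state about 330°, after the turn 355°. Then I look toward the indole. A turn about C2-C5 comes with the motion. C2-C5 passes from 1.49 Å before the turn to 1.46 Å at the transition state and to 1.49 Å after the turn.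

I come to the energies. The scale is gas-phase electronic energy, from the first minimum, save where noted. The path crosses a saddle point 9.1 kcal/mol above the start in electronic energy, and the turn costs a barrier of 9.3 kcal/mol in free energy (298 K, one atmosphere, low modes after Grimme). The barrier comes from a single initial conformer. The end lies 1.5 kcal/mol above the start in electronic energy. In free energy at 298 K, the end minus the start is 1.3 kcal/mol. I also note a barrier of 7.6 kcal/mol in electronic energy for the way back. OrbMol v2 stands in for ωB97M-V with def2-TZVPD. I add one last note to my page. Only one of the two paths over the top was computed.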